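Take the structures as drawn: `F[C:3][F:2].CC[C:4]#[C:5]C(=O)C(F)(F)F>>CC[C:4]1=[C:5](C(=O)C(F)(F)F)[C@:3]1(F)[F:2]`. The forecaster reasoned that the two fluorines on C3 would make this carbene a stabilized singlet, with a filled lone pair and a low-lying empty orbital.

The step drawn here, read from left to right, is an addition of a singlet carbene to an alkyne (a cyclopropene forms).

Partner A is `F[C:3][F:2]`, which bears F2 and C3, and partner B is `CC[C:4]#[C:5]C(=O)C(F)(F)F`, which bears C4 and C5. Read off the drawing, C4 carries the ethyl group and C5 carries the trifluoromethyl ketone. Two bonds form, C3-C4 and C3-C5. The product contains a three-membered ring.

What would someone holding only these structures work out next? The forecaster reasoned that the ketone at C5 would make the triple bond a poor partner for the empty orbital of the carbene. It expected the carbene to lead with its lone pair, aimed at the carbon it judged most electron-deficient. That carbon should be C4, since donation there would push electron density toward the carbonyl oxygen. The forecaster concluded that C3-C4 would be clearly shorter than C3-C5 at the saddle point. The forecaster argued that the stabilized carbene and the deactivated alkyne would both push the barrier up. Both forming bonds should still be long and the triple bond should be little disturbed, so the transition state should lie early on the path.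

A sceptic wants each of those claims tested separately, and the shape of the path has to be settled before any of them. Is this one event or several? The path has a single stage. Its saddle point carries a single imaginary frequency of 346i cm-1.

The opening question is how close C3 stands to C4 at that saddle point. The optimised structure has a C3-C4 distance of 2.05 Å at the transition state. The forecast of 2.05 Å for C3-C4 is exactly the calculated value and counts as a hit.

What about the other contact? The same structure places the carbene carbon at a C3-C5 distance of 2.57 Å. The forecast of 2.45 Å for C3-C5 is 0.12 Å shorter than the calculated value and counts as a hit.

Distances mean little without their end points, so where do these two contacts finish? The ring in the calculation closes with a C3-C4 distance of 1.46 Å at the product end of the path and a C3-C5 distance of 1.45 Å.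

A length still leaves open how much bonding exists at the saddle point, and that needs a measure of its own. Here the bond orders are of Wiberg's kind, in the IAO basis and the charges are IAO charges, at B3LYP-D3(BJ)/def2-SVP. The saddle point has C3-C4 with a bond order of 0.35 at the transition state and C3-C5 with a bond order of 0.23. The two bonds already present on the reacting atoms come next, with C4-C5 with a bond order of 2.39 and C3-F2 with a bond order of 1.10.

Which motion carries the molecule across the saddle point? C3-C4 makes up 78% of the stretching of the two forming bonds in the imaginary mode, and C3-C5 makes up 22% of the stretching of the two forming bonds in the imaginary mode.

How far along the path does that place the structure? C3-C4 stands at 35% of its change in bond order at the transition state, and C3-C5 stands at 22% of its change in bond order. On average the two forming bonds stand at 29% of their change in bond order. The blind forecast that the transition state would be early holds: the saddle point is early.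

Energy remains the last thing to pin down, and a figure means nothing until its terms are fixed. Here unless something else is named, an energy here is an enthalpy at ωB97M-V/def2-TZVP on geometries from B3LYP-D3(BJ)/def2-SVP in the gas phase, and a barrier is counted from the complex of the two partners. For the balance of the whole step, the calculation has a reaction energy of -43.6 kcal/mol in enthalpy between the minima at the two ends of the path at ωB97M-V/def2-TZVP//B3LYP-D3(BJ)/def2-SVP in the gas phase. The climb to the saddle point is what a reader most needs, and the computed path has a barrier in enthalpy above the complex of the two partners at ωB97M-V/def2-TZVP//B3LYP-D3(BJ)/def2-SVP in the gas phase that comes to 11.6 kcal/mol. The blind forecast of 14.0 kcal/mol for the barrier in enthalpy above the complex of the two partners at ωB97M-V/def2-TZVP//B3LYP-D3(BJ)/def2-SVP in the gas phase lies 2.4 kcal/mol over the calculated value.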